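One drawing to begin with: `C[C:7]1=[C:4](Br)[CH2:9]O[CH2:8]1>>C[c:7]1[c:4](Br)[cH:9]o[cH:8]1.[H][H]`. The forecaster thought at once of H8 and H9 leaving in one concerted move. The step drawn here, read from left to right, is a loss of dihydrogen from a five-membered ring (a 1,4-elimination across the ring).

I read the drawing for myself. The ring holds five atoms: C7, C4, C9, the oxygen and C8. C8 and C9 are methylene carbons, and both flank the oxygen. H8 stands on C8. H9 stands on C9. The double bond joins C7 and C4. The methyl group stands on C7, and the bromine stands on C4. Three bonds are in play: C8-H8 breaks, H9-C9 breaks, H9-H8 forms. I commit to that reading.

The forecaster pictured six electrons running in a closed loop through that double bond. It reasoned that the oxygen lone pair would help the ring on its way to the furan. The forecaster expected the methyl group and the bromine to have effects that roughly cancel. It thought the bare ring would give the same barrier. The forecaster reasoned that two strong carbon-hydrogen bonds must be weakened a good deal on the way up, and that this would be costly. It judged that the gain from the furan ring would leave that cost in place.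

The forecaster pictured a symmetric transition state, with both carbon-hydrogen bonds stretched alike. It expected the distance between H9 and H8 to exceed the bond in free dihydrogen and still be clearly bonding. The forecaster concluded that breaking and making would be equally advanced, and that the transition state would be central.

I turn to the calculation now, and I take the energy up front. Barriers are counted from the reactant at its lowest located minimum; unless something else is named they are given in electronic energy, in the gas phase, at ωB97X-D/def2-TZVP//B3LYP-D3(BJ)/def2-SVP. I set down the two ends of the step: the calculation has an 18.3 kcal/mol reaction energy in electronic energy between the separate, relaxed molecules of the two sides at ωB97X-D/def2-TZVP//B3LYP-D3(BJ)/def2-SVP in the gas phase. Then the climb itself. For this step the calculation yields a 57.6 kcal/mol barrier in electronic energy above the reactant at its lowest located minimum at ωB97X-D/def2-TZVP//B3LYP-D3(BJ)/def2-SVP in the gas phase. The blind forecast of 48.0 kcal/mol for the barrier in electronic energy above the reactant at its lowest located minimum at ωB97X-D/def2-TZVP//B3LYP-D3(BJ)/def2-SVP in the gas phase came out 9.6 kcal/mol too low.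

Next comes the geometry, and I fix my terms for the bonding. The bond orders are of Wiberg's kind, in the IAO basis and the charges are IAO charges, at B3LYP-D3(BJ)/def2-SVP. At the start I find C8-H8 measuring 1.11 Å at the reactant end of the path and H9-C9 measuring 1.11 Å. At the transition state the optimised structure has C8-H8 measuring 1.52 Å at the transition state. The forecast of 1.45 Å for C8-H8 came out 0.07 Å too short, which counts as a hit. What of the partner bond on C9? H9-C9 at the transition state, 1.51 Å, and C8-H8, 1.52 Å, are about the same.

Now the bond being made. The transition state shows H9-H8 measuring 1.05 Å at the transition state. The forecast of 1.05 Å for H9-H8 came out exactly right, which counts as a hit. Then I reach H9-H8 measuring 0.76 Å at the product end of the path.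

Lengths alone leave me short, so I go to bond orders. At the transition state I read H9-H8 with a bond order of 0.44 at the transition state, H9-C9 with a bond order of 0.45 and C8-H8 with a bond order of 0.45. The ring has its own changes. C4-C7 drops to a single bond, and C9-C4 and C7-C8 gain double-bond character. For these three I have C4-C7 with a bond order of 1.55, C9-C4 with a bond order of 1.22 and C7-C8 with a bond order of 1.22.

What do the two departing hydrogens carry? I compare H9 with a charge of 0.13 e at the reactant end of the path with H9 with a charge of 0.00 e at the transition state. For its partner I compare H8 with a charge of 0.12 e at the reactant end of the path with H8 with a charge of 0.00 e at the transition state.

How far has each bond come? C8-H8 has covered 52% of the way to its product bond order. H9-C9 has covered 51% of the way to its product bond order. H9-H8 has covered 44% of the way to its product bond order. C8-H8 and H9-C9 are about equally far along at the transition state. Along the path C8-H8 and H9-C9 change together. The three forming and breaking bonds have made 49% of their change in bond order on average at the transition state. I also note a synchronicity of 0.95 at the transition state. The path has a single stage. On the look of the transition state, the blind forecast that the transition state would be central holds: the saddle point is central.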